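The bonds at stake can be read from `CO[C:4]1=[N:3][C@H:7](OC(C)=O)[CH2:1]1>>CO[C:4](/[N:3]=[CH:7]/OC(C)=O)=[CH2:1]`: C1-C7 breaks, C1-C4 rises to a double bond, N3-C7 rises to a double bond, and C4-N3 drops to a single bond. The step drawn here, read from left to right, is a four-electron ring opening of a 1-azetine. The reactant is a four-membered ring. Within it, C4 carries the methoxy group, C7 carries the acetoxy group and one hydrogen, and C1 is a methylene carbon. The substituents stay where they are: C1 keeps both hydrogens, and C4 and C7 keep their oxygen groups. In the open chain of the product, the atoms run from the methylene carbon C1 through C4 and N3 to C7.

The drawn structures settle which bonds change, but they leave several matters open. How far has C1-C7 opened at the transition state? How do the three bonds that change in order stand at that point? Where does the saddle point lie between the two ends of the path? Does either end of the breaking bond change appreciably in charge? And what does the step cost?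

Geometry comes in with the breaking bond: the optimised structures have a C1-C7 distance of 1.55 Å at the reactant end of the path and a C1-C7 distance of 2.14 Å at the transition state. For the electronic description, by bond order is meant the Wiberg bond order in the IAO basis, by charge the IAO charge, at B3LYP-D3(BJ)/def2-SVP. The same bond retains a bond order of 0.51 for C1-C7 at the transition state, and C1-C7 stands at 51% of its change in bond order. The remaining three bonds stand at a bond order of 1.29 for C1-C4, a bond order of 1.31 for N3-C7 and a bond order of 1.42 for C4-N3. As to position, the saddle point is central, and the path runs in one stage. The motion across this point appears in a single imaginary frequency of 549i cm-1.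

Now the two ends of the breaking bond. The methylene end starts with a charge of -0.30 e on C1 at the reactant end of the path and reaches a charge of -0.41 e on C1 at the transition state. The end bearing the acetoxy group starts with a charge of 0.20 e on C7 at the reactant end of the path and reaches a charge of 0.22 e on C7 at the transition state.

The remaining questions concern energy. For what comes next, barriers are counted from the minimum at the reactant end of the path; unless something else is named they are given in free energy (low modes after Grimme, 1 atm), in the gas phase, at PBE0-D3(BJ)/def2-SVP//B3LYP-D3(BJ)/def2-SVP. The opening of the ring has a barrier in free energy (low modes after Grimme, 1 atm) above the minimum at the reactant end of the path at PBE0-D3(BJ)/def2-SVP//B3LYP-D3(BJ)/def2-SVP in the gas phase that comes to 30.7 kcal/mol. For the balance between `COC1=N[C@H](OC(C)=O)C1` and `C=C(/N=C/OC(C)=O)OC`, the calculation gives a reaction energy in free energy (low modes after Grimme, 1 atm) between the minima at the two ends of the path at PBE0-D3(BJ)/def2-SVP//B3LYP-D3(BJ)/def2-SVP in the gas phase that comes to 3.3 kcal/mol.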